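The bonds to be made in `C[C:8](C)=[S+:7][O-:5].c1cncc(C[C:2]#[CH:4])c1>>C[C:8]1(C)[S:7][O:5][CH:4]=[C:2]1Cc1cccnc1` are C8-C2 and O5-C4. As drawn, from left to right, this step is a 1,3-dipolar cycloaddition of a sulfine (a thiocarbonyl oxide) to an alkyne. On the left stand two molecules. The sulfine `C[C:8](C)=[S+:7][O-:5]` is neutral overall, with a positive formal charge on S7 and a negative one on O5; S7 is double-bonded to C8 and single-bonded to O5, and C8 carries two methyl groups. The alkyne `[CH:4]#[C:2]Cc1cccnc1` has the triple bond C2-C4 at the end of its chain: C4 bears one hydrogen, and C2 bears a methylene group that links it to a pyridine ring, at a ring carbon meta to the nitrogen. On the right stands one molecule, `C[C:8]1(C)[S:7][O:5][CH:4]=[C:2]1Cc1cccnc1`, with no formal charges. Its five-membered ring runs from C8 through S7, O5, C4 and C2 back to C8. C8-S7 drops to a single bond, and C2-C4 is a double bond in the ring. No bond is gone as drawn. The hydrogen on C4 and the methylene group on C2 end up on neighbouring ring carbons, and the two methyl groups stand on the ring carbon between S7 and C2. Electronic energies in the gas phase are used throughout; reaction energies are differences between the separate, relaxed molecules of the two sides; both levels are run on one set of geometries, from B3LYP-D3(BJ)/def2-SVP. The reaction energy of this step is -59.3 kcal/mol at B3LYP-D3(BJ)/def2-SVP, -47.4 kcal/mol at ωB97M-V/def2-TZVP, a shift of +11.9 kcal/mol. In this class, with 679 steps counted, shifts run from +9.0 kcal/mol to +13.7 kcal/mol in eight cases of ten, with a median of +11.6 kcal/mol; among those counted, this step lies inside that span. Given a further step of the class, the reaction energy at ωB97M-V/def2-TZVP is estimated as the one at B3LYP-D3(BJ)/def2-SVP plus 11.6 kcal/mol, allowing 2.6 kcal/mol (how far that span reaches from its median); what the margin covers is the shift's spread among the counted steps, not the error of either level. Applied to this step, the rule turns -59.3 kcal/mol into -47.7 kcal/mol (plus 11.6 kcal/mol); the calculation at ωB97M-V/def2-TZVP has -47.4 kcal/mol, a gap of 0.3 kcal/mol, inside the margin.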